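`CC[C:7]#[N+:9][O-:3].CS[CH:6]=[CH2:4]>>CC[C:7]1=[N:9][O:3][CH2:4][C@@H:6]1SC`

`Fc1ccccc1[C:7]#[N+:9][O-:3].CS[CH:6]=[CH2:4]>>CS[C@@H:6]1[C:7](c2ccccc2F)=[N:9][O:3][CH2:4]1`

Read from left to right, both reactions drawn here are of one class: each is a 1,3-dipolar cycloaddition of a nitrile oxide to an alkene.

One change separates the two structures: the group on C7 is an ethyl group in the ethyl member and a 2-fluorophenyl group in the 2-fluorophenyl member. Everything else in the drawings is shared. Each member starts from a nitrile oxide, in which C7 is triple-bonded to N9, N9 carries a positive formal charge, and O3, bonded to N9, carries a negative one. The partner in both is methyl vinyl sulfide: C6 and C4 are joined by a double bond, C6 bears the methylthio group, and C4 is the methylene end. Two bonds form, C7-C6 and O3-C4, and no bond breaks outright as drawn. C6-C4 drops to a single bond and C7-N9 drops to a double bond. The changed group stands directly on C7, an atom of the new bond C7-C6. The ethyl group is attached to C7 through its methylene carbon. The 2-fluorophenyl group is attached through a ring carbon, and the fluorine sits on the ring carbon next to that one. Each product is a neutral five-membered ring of C7, N9, O3, C4 and C6, with the methylthio group on C6 and the changed group on C7.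

Gaps of 1.0 kcal/mol or less are left uncalled; one set of geometries, from B3LYP-D3(BJ)/def2-SVP, serves both levels; all barriers here are electronic energies in the gas phase; a barrier means, for both members, the height above the separated molecules.

At B3LYP/def2-SVP one finds a barrier of 19.0 kcal/mol for the ethyl member and of 20.6 kcal/mol for the 2-fluorophenyl member; the ethyl member's is the lower by 1.6 kcal/mol.

The ethyl member comes to a barrier of 11.1 kcal/mol at B3LYP-D3(BJ)/def2-SVP, the 2-fluorophenyl member to one of 11.6 kcal/mol: 0.5 kcal/mol apart, and so too close to call.

From B3LYP/def2-SVP to B3LYP-D3(BJ)/def2-SVP the ethyl member's barrier moves by -7.9 kcal/mol and the 2-fluorophenyl member's by -9.0 kcal/mol; the gap, the 2-fluorophenyl member's barrier less the ethyl member's, goes from +1.6 kcal/mol to +0.5 kcal/mol: a move of 1.1 kcal/mol.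

For the 781 pairs counted in this class, which 884 reactions make up, the sizes of the moves have these medians: 7.6 kcal/mol for a barrier, 0.5 kcal/mol for a gap; for eight of ten gaps the move is 1.2 kcal/mol or less; where the gap is called at B3LYP/def2-SVP, in 420 pairs, the order holds at B3LYP-D3(BJ)/def2-SVP in 353, turns in 8 and is too close to call in 59; this pair is one of those counted.

With a further pair of the class in view, the estimate of the gap at B3LYP-D3(BJ)/def2-SVP is the gap at B3LYP/def2-SVP, to within 1.2 kcal/mol in eight cases of ten; a barrier by itself moves by 7.6 kcal/mol in the median, at least twice as far as a gap (0.5 kcal/mol); the 1.2 kcal/mol comes from the spread of the gaps' moves and holds nothing of the error of either level.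

Worked on this pair: a move of 1.1 kcal/mol, within the 1.2 kcal/mol that eight of ten keep; and the order that is called at B3LYP/def2-SVP cannot be called at B3LYP-D3(BJ)/def2-SVP.

How often such an estimate holds was counted on some computed cases of the class; for further cases it may hold less often.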